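Your first look at `COc1cccc([C:8]2=[C:9](C)[CH2:6][C:2](=[O:7])[CH2:4]2)c1>>COc1cccc([C:8]([C:9](C)=[CH2:6])=[CH2:4])c1.[C-:2]#[O+:7]` is the forecaster's first look, and the forecaster thought of one atom: the carbonyl carbon C2.

Read the drawing with me. The reactant holds a five-membered ring. C2 carries O7 and stands between the two methylene carbons C4 and C6. The ring double bond joins C8 and C9, C8 carries the methoxyphenyl group, and C9 carries a methyl group. What stands on the right of the arrow? You see an open chain with C4 and C6 as methylene ends, and beside it a separate molecule made of C2 and O7. So C6-C2 and C4-C2 break, C6-C9 and C8-C4 each rise to a double bond, C2-O7 rises to a triple bond, and C9-C8 drops to a single bond. The step drawn here, read from left to right, is a cheletropic loss of carbon monoxide from a cyclic ketone to a diene.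

What should the climb cost? The forecaster reasoned that the barrier would come from stretching two carbon-carbon single bonds against the growing double bonds, with no polar acceleration. The forecaster reasoned that the aryl group on C8 should conjugate with the developing C8-C4 double bond and that the methyl group on C9 should slightly stabilize the other new double bond. The forecaster concluded that its estimate should come down a little on those grounds.

And how should the two bonds to C2 stretch? The forecaster expected the two cleavages to be unequal. The forecaster argued that loss of C4-C2 would put partial radical character next to C8 and, mistakenly, that this position should be better stabilized than the one next to C9; of the two, only a radical at C6, next to C9, can spread into the aryl group. On that mistaken premise, the forecaster expected C4-C2 to be the more advanced bond at the transition state and C6-C2 to stay strongly bonded. The forecaster judged that the transition state would fall in the central region of the path, with one bond largely broken and the other only beginning.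

Now open the calculation. The level is ωB97X-D/def2-SVP//B3LYP-D3(BJ)/def2-SVP in the gas phase and the energies are given in free energy (low modes after Grimme, 1 atm), unless something else is named; a barrier is counted from the minimum at the reactant end of the path.

How high is the climb? Keeping the structures of the saddle point and of the minima on both sides as B3LYP-D3(BJ)/def2-SVP gave them, the barrier in free energy (low modes after Grimme, 1 atm) above the minimum at the reactant end of the path in the gas phase is 53.4 kcal/mol at B3LYP-D3(BJ)/def2-SVP, 52.8 kcal/mol at M06-2X/6-311+G(d,p), 60.6 kcal/mol at PBE0-D3(BJ)/def2-SVP, 55.1 kcal/mol at ωB97M-V/def2-TZVP and 61.6 kcal/mol at ωB97X-D/def2-SVP. The blind forecast of 44.0 kcal/mol for the barrier in free energy (low modes after Grimme, 1 atm) above the minimum at the reactant end of the path at ωB97X-D/def2-SVP//B3LYP-D3(BJ)/def2-SVP in the gas phase was 17.6 kcal/mol too low.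

And the balance between the two ends of the path? The calculation puts it at a reaction energy of 29.4 kcal/mol in free energy (low modes after Grimme, 1 atm) between the minima at the two ends of the path at ωB97X-D/def2-SVP//B3LYP-D3(BJ)/def2-SVP in the gas phase.

Turn now to the geometry, and take the two bonds one at a time. You start with C6-C2 measuring 1.53 Å at the reactant end of the path and C4-C2 measuring 1.53 Å. Move to the saddle point, and the optimised structure has C6-C2 measuring 2.15 Å at the transition state. The forecast of 1.85 Å for C6-C2 was 0.30 Å too short. Its partner in the ring appears with C4-C2 measuring 2.08 Å. The forecast of 2.25 Å for C4-C2 was 0.17 Å too long. Set the two side by side: C4-C2 at the transition state, 2.08 Å, is shorter than C6-C2, 2.15 Å.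

Lengths are one measure, and electrons are another. Bond orders are Wiberg bond orders in the IAO basis and charges are IAO charges, at B3LYP-D3(BJ)/def2-SVP. What do the two breaking bonds carry at the saddle point? You read a bond order of 0.39 for C6-C2 at the transition state and a bond order of 0.43 for C4-C2. What about the bonds of the emerging diene? There you find a bond order of 1.42 for C6-C9, a bond order of 1.38 for C8-C4 and a bond order of 1.34 for C9-C8. The departing carbon-oxygen unit shows a bond order of 2.24 for C2-O7. At its carbon, compare C2 with a charge of 0.39 e at the reactant end of the path with C2 with a charge of 0.20 e at the transition state.

What does the whole route look like? The path runs in one stage. How far has each breaking bond come? C6-C2 stands at 60% of its change in bond order at the transition state, and C4-C2 stands at 56% of its change in bond order. On average the two breaking bonds stand at 58% of their change in bond order. At the transition state, C6-C2 and C4-C2 are about equally far along. As for the place of the saddle point along the path, the blind forecast that the transition state would be central holds: the transition state is central. For steps of this kind the more reliable ωB97M-V/def2-TZVP puts the reaction energy about 9 kcal/mol lower than ωB97X-D/def2-SVP does, which would make it about +20 kcal/mol in free energy for this step.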